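`C[C:3](=O)[CH:8](C)C/[CH:1]=[C:6](/C)N`

As drawn, C8 carries an acetyl group through C3, a methyl group and one hydrogen, and C6 carries an amino group and a methyl group, in the step `C[C:3](=O)[CH:8](C)C/[CH:1]=[C:6](/C)N>>C[C:3](=O)[C:6](C)(N)[CH:1]1C[CH:8]1C`. The steps of its class are taken from two public data sets and computed anew: those in which the same pattern of bonds between the same elements forms, breaks and changes in order.

What is the reactant? It is the open chain `C[C:3](=O)[CH:8](C)C/[CH:1]=[C:6](/C)N`. C8 and C1 are linked through one methylene carbon. C1 bears one hydrogen and is double-bonded to C6. The carbonyl carbon C3 bears a methyl group and the carbonyl oxygen, and its remaining bond goes to C8. Two carbon atoms of the chain, C3 and C6, are not bonded to each other, and neither are C8 and C1.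

Which bonds must change? Two bonds form and one breaks. C8-C3 breaks, so the acetyl group is lost from C8. C3-C6 forms, and the acetyl group is bonded to C6 through C3. C8-C1 forms, and this bond closes a ring. C6-C1 drops to a single bond.

How do these bonds relate to each other? The four bonds named link C8, C3, C6 and C1 in a closed circuit. At the saddle point these reacting atoms form a ring of four atoms.

What is new in the product, `C[C:3](=O)[C:6](C)(N)[CH:1]1C[CH:8]1C`? It holds a three-membered ring of C1, C8 and the methylene carbon. On that ring, C8 bears its methyl group and one hydrogen, and C1 bears one hydrogen and C6. C6 now bears the acetyl group, the amino group and the methyl group.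

Barriers from the minimum at the reactant end of the path, in electronic energy, in the gas phase, on geometries optimised at B3LYP-D3(BJ)/def2-SVP. 82.4 kcal/mol at M06-2X/def2-TZVP, 82.9 kcal/mol at ωB97M-V/def2-TZVP: this step's barrier moves by +0.5 kcal/mol between the two. Eight of ten of the 256 steps of its class computed alike show a move between -0.4 kcal/mol and +2.1 kcal/mol, with a median of +0.8 kcal/mol: this step lies inside that span. A next step of this class computed alike: its barrier at M06-2X/def2-TZVP plus the class's median, give or take 1.3 kcal/mol, is what to expect at ωB97M-V/def2-TZVP: it held in eight of ten or more of these steps. For this step the sum is 83.2 kcal/mol and the barrier at ωB97M-V/def2-TZVP 82.9 kcal/mol: 0.3 kcal/mol apart, within the allowance; with nothing added the two barriers lie 0.5 kcal/mol apart; this step is one of the 256 steps counted.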